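Question: follow the step `CC(C)(C)[N+:6](=[CH2:8])[O-:4].C[C:7]#[C:5]C=O>>CC(C)(C)[N:6]1[CH2:8][C:5](C=O)=[C:7](C)[O:4]1` along its path, naming the bonds that change, the place of the transition state and the height of the barrier.

Answer: in `CC(C)(C)[N+:6](=[CH2:8])[O-:4]`, N6 carries a tert-butyl group and the formal positive charge. N6 is joined to the methylene carbon C8 by a double bond and to O4 by a single bond, and O4 carries the formal negative charge. C8 bears two hydrogens and nothing else. In `C[C:7]#[C:5]C=O`, C5 and C7 are the two carbons of the triple bond. C7 carries a methyl group and C5 carries a formyl group, so the two ends of the triple bond bear different groups.

As drawn, from left to right, this step is a 1,3-dipolar cycloaddition of a nitrone to an alkyne.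

Compare the two sides of the arrow. In `C[C:7]1=[C:5](C=O)[CH2:8][N:6](C(C)(C)C)[O:4]1`, C8 is joined to C5 and O4 to C7, so two bonds form, C8-C5 and O4-C7. They close a ring of five atoms: N6, C8, C5, C7 and O4. The nitrogen keeps its tert-butyl group. C8-N6 drops to a single bond. C5-C7 is drawn triple on the left and double in the ring. The methyl group stays on C7 and the formyl group on C5, and the formal charges are gone.

For what comes next, unless something else is named, barriers are counted from the complex of the two partners and given in electronic energy, in the gas phase, at B3LYP-D3(BJ)/def2-SVP. The bond orders are of Wiberg's kind, in the IAO basis. The path runs in one stage.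

The atoms to watch are C8, C5, O4 and C7, the four that the new bonds join. 26% into the stretch of the path in which the bonds change, the electronic energy at B3LYP-D3(BJ)/def2-SVP in the gas phase stands at 11.8 kcal/mol above the complex of the two partners; C8-C5 is 2.47 Å long (bond order 0.14), O4-C7 is 2.10 Å long (0.24).

Where does the transition state lie? The transition state comes at 38% of the stretch of the path in which the bonds change.

How high is the barrier? The calculation gives a barrier that comes to 14.0 kcal/mol above the complex of the two partners, in electronic energy at B3LYP-D3(BJ)/def2-SVP in the gas phase. Beside it stands a barrier that comes to 15.1 kcal/mol above the complex of the two partners, in electronic energy at ωB97M-V/def2-TZVP//B3LYP-D3(BJ)/def2-SVP in the gas phase.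

How far have the two forming bonds come at the transition state? At the transition state the two forming bonds stand, on average, at 33% of their change in bond order; under 40% counts as early and over 60% as late, so it is early; the per cent of the stretch measures something else, the place on the way.

Then look again at C8-C5 and O4-C7: 74% into the stretch of the path in which the bonds change, the electronic energy at B3LYP-D3(BJ)/def2-SVP in the gas phase stands at 18.7 kcal/mol below the complex of the two partners; C8-C5 is 1.68 Å long (bond order 0.87), O4-C7 is 1.45 Å long (0.96).

The path goes on beyond the point at 74% of that stretch: the energy there is still 28.1 kcal/mol above the minimum at the product end of the path. The step has a -46.8 kcal/mol reaction energy between the minima at the two ends of the path, in electronic energy at B3LYP-D3(BJ)/def2-SVP in the gas phase.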